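In `O=c1o[cH:1][cH:2][cH:8][cH:4]1` the ring oxygen stands on C1 and the carbonyl carbon stands on C4, while C2 and C8 lie between these two ring carbons. In `C[C:3]#[C:7]C(F)(F)F` the methyl group stands on C3 and the trifluoromethyl group on C7. The step as drawn is `O=c1o[cH:1][cH:2][cH:8][cH:4]1.C[C:3]#[C:7]C(F)(F)F>>C[C:3]1=[C:7](C(F)(F)F)[C@@H:4]2C(=O)O[C@H:1]1[CH:2]=[CH:8]2`.

The step drawn here, read from left to right, is a Diels-Alder reaction of a 2-pyrone with an alkyne.

Two bonds form, C4-C7 and C1-C3. C7-C3 is drawn triple on the left and double on the right. In the old ring, C2-C1 and C4-C8 drop to single bonds, and C8-C2 rises to a double bond. The ring oxygen and the carbonyl carbon remain as a bridge between C1 and C4.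

Both sides are now on the page, and the open matters concern a single saddle point. How high is it? What becomes of that height in the passage from the bare electronic energy to zero-point energy, enthalpy and free energy? Which way does each change go, and what do the treatment of the low modes and the choice of standard state contribute?

For the answers, energies are given in electronic energy at ωB97M-V/def2-TZVP//B3LYP-D3(BJ)/def2-SVP in the gas phase, unless something else is named, and a barrier is counted from the separated molecules. On that footing the calculation assigns the step a 22.3 kcal/mol barrier in electronic energy above the separated molecules at ωB97M-V/def2-TZVP//B3LYP-D3(BJ)/def2-SVP in the gas phase.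

With zero-point energy included, the step has a 23.2 kcal/mol barrier in electronic energy with zero-point energy above the separated molecules at ωB97M-V/def2-TZVP//B3LYP-D3(BJ)/def2-SVP in the gas phase. Put as a shift, going from electronic energy to electronic energy with zero-point energy at B3LYP-D3(BJ)/def2-SVP in the gas phase moves the barrier, counted from the separated molecules, by 0.9 kcal/mol, which counts as about the same. The next kind of energy is enthalpy, where the step shows a 22.7 kcal/mol barrier in enthalpy above the separated molecules at ωB97M-V/def2-TZVP//B3LYP-D3(BJ)/def2-SVP in the gas phase. As a shift, going from electronic energy to enthalpy at B3LYP-D3(BJ)/def2-SVP in the gas phase moves the barrier, counted from the separated molecules, by 0.4 kcal/mol, which counts as about the same.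

The free energy of activation is the free-energy difference between the transition state and the starting molecules, the quantity that enters the rate constant in transition-state theory.

In the harmonic treatment the step has a 36.0 kcal/mol barrier in free energy (harmonic, 1 atm) above the separated molecules at ωB97M-V/def2-TZVP//B3LYP-D3(BJ)/def2-SVP in the gas phase. Put as a shift, going from electronic energy to free energy (harmonic, 1 atm) at B3LYP-D3(BJ)/def2-SVP in the gas phase raises the barrier, counted from the separated molecules, by 13.7 kcal/mol. With the low modes treated after Grimme, the step shows a 36.6 kcal/mol barrier in free energy (low modes after Grimme, 1 atm) above the separated molecules at ωB97M-V/def2-TZVP//B3LYP-D3(BJ)/def2-SVP in the gas phase.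

The standard state is the remaining choice. Its change gives the harmonic treatment a 34.1 kcal/mol barrier in free energy (harmonic, 1 M) above the separated molecules at ωB97M-V/def2-TZVP//B3LYP-D3(BJ)/def2-SVP in the gas phase. The treatment after Grimme then has a 34.7 kcal/mol barrier in free energy (low modes after Grimme, 1 M) above the separated molecules at ωB97M-V/def2-TZVP//B3LYP-D3(BJ)/def2-SVP in the gas phase.

The path leads on to the bicyclic product `CC1=C(C(F)(F)F)[C@H]2C=C[C@@H]1OC2=O`. The step has a -34.3 kcal/mol reaction energy in electronic energy between the minima at the two ends of the path at ωB97M-V/def2-TZVP//B3LYP-D3(BJ)/def2-SVP in the gas phase. The path shows a -29.4 kcal/mol reaction energy in electronic energy between the minima at the two ends of the path at B3LYP-D3(BJ)/def2-SVP in the gas phase.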